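Bonds to make and break, read off `CO/[CH:5]=[CH:2]/[CH:1]=[CH2:8].N#C[C:6]#[CH:4]>>CO[C@@H:5]1[CH:2]=[CH:1][CH2:8][C:6](C#N)=[CH:4]1`: C8-C6 and C5-C4 are the two that form, nothing breaks outright, and the other four bonds that change do so in order alone.

The step drawn here, read from left to right, is a Diels-Alder reaction with an alkyne as the dienophile.

Who is who, for my own later reading. The diene is a chain of four carbons, running C5, C2, C1, C8. C5 bears a methoxy group and one hydrogen, C2 and C1 bear one hydrogen each, and C8 is a methylene end. As drawn, the double bonds are C2-C5 and C8-C1, with C1-C2 single between them. C2-C5 is drawn E, with the methoxy group and C1 on opposite sides. The alkyne is tiny: C6 and C4 joined by a triple bond, with the cyano group on C6 and one hydrogen on C4.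

Pairing the ends: the methylene end C8 bonds to the cyano-bearing C6, and the methoxy-bearing C5 bonds to the hydrogen-bearing C4. At the saddle point the reacting atoms form a ring of six atoms. Inside the diene, C8-C1 drops to a single bond, C2-C5 drops to a single bond, and C1-C2 rises to a double bond. C6-C4, a triple bond in the alkyne, is a double bond in the product. The cyano group and the methoxy group change none of their own bonds.

New in the product is a six-membered carbon ring with two double bonds, C1-C2 and C6-C4. C5 is a stereocentre as drawn, and C8 is now a ring methylene.

Geometries from B3LYP-D3(BJ)/def2-SVP; on them electronic energies in the gas phase, barriers from the separated molecules. Between B3LYP-D3(BJ)/def2-SVP and ωB97M-V/def2-TZVP this step's barrier moves by +5.3 kcal/mol: from 14.1 kcal/mol to 19.4 kcal/mol. Of its class 78 steps are computed alike: for them that move has a median of +5.5 kcal/mol, and eight of ten lie between +3.9 kcal/mol and +7.8 kcal/mol: this step lies inside that span. Add the class's median to a barrier at B3LYP-D3(BJ)/def2-SVP: in eight of ten or more of these steps the sum lay within 2.3 kcal/mol of the barrier at ωB97M-V/def2-TZVP; on a next step of the class allow for as much. For this step the sum is 19.6 kcal/mol and the barrier at ωB97M-V/def2-TZVP 19.4 kcal/mol: 0.2 kcal/mol apart, within the allowance; with nothing added the two barriers lie 5.3 kcal/mol apart; this step is one of the 78 steps counted.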